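How do the atoms get from these two small molecules to the two new ones, and which bond moves first?

Let us start with what the drawing tells us. The reaction is `CC[N:7]=[O:2].C[CH2:3][CH:9](C)[NH2:5]>>[H]/[N:5]=[CH:9]/C.CC[N:7]([OH:2])[CH2:3]C`. In the partner on the left, N7 carries an ethyl group and is joined by a double bond to O2. In the other partner, C9 carries a methyl group and an amino group. The nitrogen of that amino group is N5, and one of its hydrogens is H5. C9 is also bonded to C3, a methylene carbon with a methyl group of its own, and this makes an ethyl group on C9.

Now read the right side. N5 and C9 stand in a small molecule with a double bond between them, and C9 has kept its methyl group. N7 now holds two ethyl groups and O2, and O2 holds the former H5. The ethyl group built on C3 has passed from C9 to N7, and H5 has passed from N5 to O2.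

As a list of changes, C3-N7 forms, H5-O2 forms, C9-C3 breaks and N5-H5 breaks. C9-N5 rises to a double bond, and N7-O2 drops to a single bond. Walk around the atoms C3, N7, O2, H5, N5 and C9 and you come back to where you began: at the transition state the reacting atoms form a ring of six atoms.

That leaves two things open. Where along the path does the transition state lie? And do the bonds change together or one after the other?

We need two conventions for what comes next. The level is B3LYP-D3(BJ)/def2-SVP in the gas phase and the energies are given in electronic energy, unless something else is named; a barrier is counted from the complex of the two partners. Bond orders are Wiberg bond orders in the IAO basis and charges are IAO charges.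

Look at the pair C3 and N7, the pair H5 and O2, and the two bonds that break, C9-C3 and N5-H5. 1% into the stretch of the path in which the bonds change, the electronic energy at B3LYP-D3(BJ)/def2-SVP in the gas phase stands at 23.9 kcal/mol above the complex of the two partners; C3-N7 is 2.59 Å long (bond order 0.03), H5-O2 is 1.85 Å long (0.05), C9-C3 is 1.76 Å long (0.90), N5-H5 is 1.01 Å long (0.87).

Follow the path on to its highest point. The transition state comes at 54% of the stretch of the path in which the bonds change, and judged by how far the bond changes have come, the transition state is central. Here the same four pairs of atoms deserve another look. 54% into the stretch of the path in which the bonds change, the electronic energy at B3LYP-D3(BJ)/def2-SVP in the gas phase stands at 59.7 kcal/mol above the complex of the two partners; C3-N7 is 2.27 Å long (bond order 0.44), H5-O2 is 1.51 Å long (0.20), C9-C3 is 2.49 Å long (0.26), N5-H5 is 1.08 Å long (0.69).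

How high is that point? The climb comes out as a 59.7 kcal/mol barrier in electronic energy above the complex of the two partners at B3LYP-D3(BJ)/def2-SVP in the gas phase. Beside it stands a 72.9 kcal/mol barrier in electronic energy above the complex of the two partners at ωB97M-V/def2-TZVP//B3LYP-D3(BJ)/def2-SVP in the gas phase.

Now set the bonds one against another, taking C9-C3 as the bond to compare with the rest. Along the path the bonds change in one stage. Along the path C9-C3 changes before C3-N7, along the path C9-C3 changes before H5-O2, and along the path C9-C3 changes before N5-H5. Turn now to H5, which passes from N5 to O2. Along the path N5-H5 and H5-O2 change together.

Then look again at the two new links, C3-N7 and H5-O2, and at the two bonds that break. 98% into the stretch of the path in which the bonds change, the electronic energy at B3LYP-D3(BJ)/def2-SVP in the gas phase stands at 21.0 kcal/mol above the complex of the two partners; C3-N7 is 1.77 Å long (bond order 0.88), H5-O2 is 0.99 Å long (0.71), C9-C3 is 2.74 Å long (0.01), N5-H5 is 1.65 Å long (0.16). At 98% of that stretch the path is not yet at its end: the energy there lies 34.8 kcal/mol above the minimum at the product end of the path. The calculation finds a reaction energy of -13.8 kcal/mol in electronic energy between the minima at the two ends of the path at B3LYP-D3(BJ)/def2-SVP in the gas phase.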